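Read the neighbours off the drawing of the bicyclic lactone first: `N#C[C@H]1[C@H](Cl)[C@H:9]2[C:5](=O)[O:2][C@@H:4]1[CH:1]=[CH:7]2`. C9 stands next to the carbon that bears the chlorine, and C4 stands next to the carbon that bears the cyano group. Neither of these groups sits on a reacting atom itself. C9 is also joined to C7, and C4 is joined to C1; C7 and C1 are the two ends of the double bond, and each carries one hydrogen. A lactone bridge links C9 and C4: C9 carries the carbonyl carbon C5, and C4 carries the ring oxygen O2. The carbon ring of the reactant has six members.

The step as drawn is `N#C[C@H]1[C@H](Cl)[C@H:9]2[C:5](=O)[O:2][C@@H:4]1[CH:1]=[CH:7]2>>O=[C:5]=[O:2].N#C[C@H]1[C@H](Cl)[CH:9]=[CH:7][CH:1]=[CH:4]1`. The step drawn here, read from left to right, is a retro-Diels-Alder loss of carbon dioxide from the bicyclic adduct of a 2-pyrone and an alkene.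

Two bonds break, C9-C5 and C4-O2. C5 and O2 leave as carbon dioxide, with O2-C5 gaining double-bond character. In the carbon ring that stays, C9-C7 and C1-C4 rise to double bonds and C1-C7 drops to a single bond.

The forecaster reasoned that six electrons would shift around a cycle, and it expected one stage through one transition state. The forecaster judged C4-O2 to be the weaker bond, so it expected C4-O2 to change before C9-C5. It reasoned that stretching C4-O2 would let C4 draw on the neighbouring double bond. The forecaster pictured the transition state near the middle of the path. It also guessed a figure for the barrier from the kind of step.

Now the path, from the reactant end. Energies are given in electronic energy at B3LYP-D3(BJ)/def2-SVP in the gas phase and a barrier is counted from the minimum at the reactant end of the path, unless something else is named. The bond orders are of Wiberg's kind, in the IAO basis.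

For C4-O2 and C9-C5, once 24% of the stretch of the path in which the bonds change lies behind, the electronic energy at B3LYP-D3(BJ)/def2-SVP in the gas phase has come to 22.7 kcal/mol above the minimum at the reactant end of the path; C9-C5 measures 1.59 Å (bond order 0.85), C4-O2 measures 1.88 Å (0.65).

Which of these two bonds moves first? The blind forecast that C4-O2 would change before C9-C5 along the path holds: along the path C4-O2 changes before C9-C5. C4-O2 reaches half of its change at 39% of the stretch of the path in which the bonds change, and C9-C5 reaches half of its change at 58% of that stretch.

Where does the transition state lie along the stretch? 51% of that stretch lies before the transition state. At the transition state, C9-C5 is less advanced than C4-O2. The blind forecast that the transition state would be central holds: the two breaking bonds have made 54% of their change in bond order at the transition state, on average: by that measure (under 40% early, over 60% late) it is central; where it lies on the way, in per cent of the stretch, is another measure.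

How many stages does the bond change take? The blind forecast that the path would run in one stage holds: along the path the bonds change in one stage.

How high is the climb to that transition state? The calculation arrives at a barrier that comes to 40.4 kcal/mol above the minimum at the reactant end of the path, in electronic energy at ωB97M-V/def2-TZVP//B3LYP-D3(BJ)/def2-SVP in the gas phase. The path's own profile holds a barrier that comes to 33.2 kcal/mol above the minimum at the reactant end of the path, in electronic energy at B3LYP-D3(BJ)/def2-SVP in the gas phase. The blind forecast of 28.0 kcal/mol for the barrier in electronic energy above the minimum at the reactant end of the path at B3LYP-D3(BJ)/def2-SVP in the gas phase came out 5.2 kcal/mol too low.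

Then, for C9-C5 and C4-O2, once 99% of the stretch of the path in which the bonds change lies behind, the electronic energy at B3LYP-D3(BJ)/def2-SVP in the gas phase has come to 11.5 kcal/mol above the minimum at the reactant end of the path; C9-C5 measures 2.38 Å (bond order 0.08), C4-O2 measures 2.46 Å (0.02). The point at 99% of that stretch is not the path's end: its energy stands 23.6 kcal/mol above the minimum at the product end of the path. The calculation gives a -12.1 kcal/mol reaction energy between the minima at the two ends of the path, in electronic energy at B3LYP-D3(BJ)/def2-SVP in the gas phase.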